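Question: for the one-step fragmentation `C=[C:9](O)[CH:4](O)[C:2](=O)[NH2:3]>>O=[C:2]=[CH:4]O.C=[C:9](O)[NH2:3]`, what would be forecast from the structures alone for the barrier, for the lengths of the two breaking bonds at the transition state and for its position on the path, and what does the calculation give?

The forecaster could see the drawn structures, the list of bonds that change, the method and the medium. It could see no energy, no distance and no bond order. The reactant `C=[C:9](O)[CH:4](O)[C:2](=O)[NH2:3]` carries an amide group at C2, with N3 as its nitrogen. C2 is joined to C4, which bears a hydroxyl group, and C4 is joined to C9, the hydroxyl-bearing carbon of an enol. The products are `O=[C:2]=[CH:4]O` and `C=[C:9]([NH2:3])O`. To get there, C9-N3 forms, C4-C9 breaks and C2-N3 breaks. The four atoms N3, C2, C4 and C9 make up a ring of four at the transition state.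

The forecaster reasoned that a four-membered cyclic transition state gives the migrating nitrogen poor orbital overlap, so the barrier should be large. It thought that the two hydroxyl groups would give some help. The forecaster argued that the amide nitrogen would have to give up its conjugation with the carbonyl group at a cost. The forecaster judged the two products to be of no special stability, so it expected a transition state lying late on the path. For C2-N3 the forecaster pictured a bond stretched well beyond its amide length yet still connected, since the nitrogen lone pair should go on communicating with the nascent ketene. For C4-C9 the forecaster expected a greater stretch than for the bond to nitrogen.

Now the calculation, beginning with the geometry. In the reactant the backbone bond shows a C4-C9 distance of 1.53 Å at the reactant end of the path. At the saddle point the calculation gives a C4-C9 distance of 2.47 Å at the transition state, and the forecast of 2.15 Å for C4-C9 came out 0.32 Å too short. The amide bond starts with a C2-N3 distance of 1.36 Å at the reactant end of the path. The calculation then gives a C2-N3 distance of 1.47 Å at the transition state, and the forecast of 1.95 Å for C2-N3 came out 0.48 Å too long. The new bond is found with a C9-N3 distance of 2.12 Å, on the way to a C9-N3 distance of 1.42 Å at the product end of the path.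

The next question is how far each bond has come. On terms: by bond order is meant the Wiberg bond order in the IAO basis, by charge the IAO charge, at B3LYP-D3(BJ)/def2-SVP. The calculation finds that C4-C9 stands at 78% of its change in bond order at the transition state. For the bond to nitrogen that is given up, C2-N3 stands at 31% of its change in bond order, and for the one that is made, C9-N3 stands at 27% of its change in bond order. The comparison of the two breaking bonds is direct: the bond order of C4-C9 at the transition state, 0.21, is smaller than that of C2-N3, 0.90. Between C4 and C2 the calculation gives C4-C2 with a bond order of 1.27 at the transition state. The charge on C4 goes with this cleavage: the calculation gives 0.02 e on C4 at the reactant end of the path and -0.20 e on C4 at the transition state. As for the sequence, along the path C2-N3 lags behind C4-C9, and along the path C9-N3 lags behind C4-C9. On the form of the path, the path runs in two stages through a single transition state, with no minimum between them. The saddle point has a single imaginary frequency of 545i cm-1, and in that motion C9-N3 makes up 69% of the stretching of the three forming and breaking bonds in the imaginary mode. As an overall measure, on average the three forming and breaking bonds stand at 45% of their change in bond order at the transition state. On the position of the transition state: the blind forecast that the transition state would be late does not hold: the transition state is central.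

The energy is what remains. On conventions: energies are given in electronic energy at ωB97M-V/def2-TZVP//B3LYP-D3(BJ)/def2-SVP in the gas phase, unless something else is named, and a barrier is counted from the minimum at the reactant end of the path. The calculation gives a 46.8 kcal/mol reaction energy in electronic energy between the minima at the two ends of the path at ωB97M-V/def2-TZVP//B3LYP-D3(BJ)/def2-SVP in the gas phase. For the climb to the saddle point the calculation gives a barrier in electronic energy above the minimum at the reactant end of the path at ωB97M-V/def2-TZVP//B3LYP-D3(BJ)/def2-SVP in the gas phase that comes to 97.1 kcal/mol. On the barrier: the blind forecast of 62.0 kcal/mol for the barrier in electronic energy above the minimum at the reactant end of the path at ωB97M-V/def2-TZVP//B3LYP-D3(BJ)/def2-SVP in the gas phase came out 35.1 kcal/mol too low.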